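Start with the drawing: `C[c:3]1[n:1][n:4][n:8](-c2ccccc2)[n:2]1`. It is a five-membered ring of one carbon and four nitrogens. C3 carries the methyl group and N8 carries the phenyl ring. N2 is bonded to both C3 and N8. On the other side of the ring, N1 is bonded to C3, N4 is bonded to N8, and N1 and N4 are bonded to each other. Neither of those two nitrogens has a substituent.

The products are `C[C:3]#[N+:2][N-:8]c1ccccc1` and `[N:1]#[N:4]`. Two ring bonds break, C3-N1 and N8-N4, so the ring is gone. The pair N1 and N4 leaves as `N#N`, drawn with a triple bond. The open chain keeps the methyl group on C3 and the phenyl ring on N8. It is drawn with a triple bond between C3 and N2, a formal positive charge on N2 and a formal negative charge on N8.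

The saddle point and the minima on both sides were optimised at B3LYP-D3(BJ)/def2-SVP. Every other level here is a single point on those geometries. How high is the barrier to this ring opening at each level? How far apart do the levels put it? And what reaction energy does each level give?

The level is B3LYP-D3(BJ)/def2-SVP in the gas phase and the energies are given in electronic energy, unless something else is named; a barrier is counted from the minimum at the reactant end of the path. For this ring opening the calculation finds a barrier in electronic energy above the minimum at the reactant end of the path at B3LYP-D3(BJ)/def2-SVP in the gas phase that comes to 39.3 kcal/mol. Keeping those geometries and changing the method, the step has a barrier in electronic energy above the minimum at the reactant end of the path at PBE0-D3(BJ)/def2-SVP//B3LYP-D3(BJ)/def2-SVP in the gas phase that comes to 47.7 kcal/mol. With the basis set changed next, the ring opening shows a barrier in electronic energy above the minimum at the reactant end of the path at PBE0-D3(BJ)/def2-TZVP//B3LYP-D3(BJ)/def2-SVP in the gas phase that comes to 45.5 kcal/mol. The remaining method on my list gives the step a barrier in electronic energy above the minimum at the reactant end of the path at ωB97M-V/def2-TZVP//B3LYP-D3(BJ)/def2-SVP in the gas phase that comes to 46.9 kcal/mol.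

Now the product end of the path, taken in the same order. The ring opening starts from a reaction energy in electronic energy between the minima at the two ends of the path at B3LYP-D3(BJ)/def2-SVP in the gas phase that comes to 18.7 kcal/mol. Next on the list comes a reaction energy in electronic energy between the minima at the two ends of the path at PBE0-D3(BJ)/def2-SVP//B3LYP-D3(BJ)/def2-SVP in the gas phase that comes to 28.7 kcal/mol. After it stands a reaction energy in electronic energy between the minima at the two ends of the path at PBE0-D3(BJ)/def2-TZVP//B3LYP-D3(BJ)/def2-SVP in the gas phase that comes to 25.1 kcal/mol. The list closes with a reaction energy in electronic energy between the minima at the two ends of the path at ωB97M-V/def2-TZVP//B3LYP-D3(BJ)/def2-SVP in the gas phase that comes to 20.6 kcal/mol.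

Back to the saddle point, to note the differences from the level of the optimisation, level by level. Set against B3LYP-D3(BJ)/def2-SVP, PBE0-D3(BJ)/def2-SVP//B3LYP-D3(BJ)/def2-SVP raises the barrier, counted from the minimum at the reactant end of the path, by 8.4 kcal/mol, both in electronic energy in the gas phase. For the other basis set, set against B3LYP-D3(BJ)/def2-SVP, PBE0-D3(BJ)/def2-TZVP//B3LYP-D3(BJ)/def2-SVP raises the barrier, counted from the minimum at the reactant end of the path, by 6.2 kcal/mol, both in electronic energy in the gas phase. And for the remaining name, set against B3LYP-D3(BJ)/def2-SVP, ωB97M-V/def2-TZVP//B3LYP-D3(BJ)/def2-SVP raises the barrier, counted from the minimum at the reactant end of the path, by 7.6 kcal/mol, both in electronic energy in the gas phase.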